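Start with the groups you can read off the drawing, `CC(=O)[CH:1]=[N+:4]=[N-:6].CC[CH:2]=[S:5]>>CC[C@@H:2]1[N:6]=[N:4][C@@H:1](C(C)=O)[S:5]1`: an acetyl group sits on C1, and an ethyl group sits on C2. The step drawn here, read from left to right, is a 1,3-dipolar cycloaddition of a diazo compound to a thiocarbonyl group. What do you have on the left? One molecule is a ketone, and the carbon next to its carbonyl group is C1, which carries one hydrogen. From C1 runs a chain of two nitrogens, with C1 double-bonded to N4 and N4 double-bonded to N6; N4 bears a formal plus charge and N6 a formal minus charge. The other molecule is a thioaldehyde: C2 carries one hydrogen and is double-bonded to S5. And on the right? One neutral molecule, a five-membered ring of two carbons, two nitrogens and one sulfur, with no formal charge on any atom. Which bonds are new? There are two: C1-S5 joins the diazo carbon to sulfur, and N6-C2 joins the end nitrogen to the thiocarbonyl carbon. S5 now stands between the two ring carbons. Which bonds are gone? No bond between two atoms is lost outright, but C1-N4 drops to a single bond, and S5-C2 drops to a single bond. What is new at C1 and C2? Each is a stereocentre in the product, drawn with a defined configuration. For both reaction energies the reactant side's energy is taken off the product side's: a difference between the separate, relaxed molecules of the two sides; throughout this class two molecules become one; a single level serves throughout, B3LYP-D3(BJ)/def2-SVP in the gas phase, for geometries and harmonic frequencies too; 298.15 K, every species an ideal gas at 1 atm. A correction of +17.8 kcal/mol leads from this step's reaction energy of -25.3 kcal/mol in electronic energy to -7.5 kcal/mol in free energy. The entropy term alone comes to +15.2 kcal/mol: the product is one molecule where two moved and turned freely, and that motion is now vibration; zero-point energy and thermal enthalpy make up the other +2.6 kcal/mol of the correction. Over all 22,021 computed steps in which two molecules become one, whatever their class, none larger than 28 non-hydrogen atoms, the corrections have their median at +18.1 kcal/mol; +16.1 kcal/mol to +19.7 kcal/mol holds four in five; a step of an unknown class can go by this: add 18.1 kcal/mol to its electronic reaction energy, give or take 2.0 kcal/mol. That count is mostly of cycloadditions, though, and a whole class of any kind can lie outside its margin, often at about 15 kcal/mol. In this one class 71 steps are counted: median correction +17.6 kcal/mol, four fifths of them between +16.5 kcal/mol and +18.5 kcal/mol; this step's own correction lies inside that range. On a further step of the class the estimate of the reaction energy in free energy is its electronic reaction energy plus 17.6 kcal/mol, give or take 1.1 kcal/mol (how far that range reaches from its median); the two margins come from how far the corrections scatter; the error of the level itself is in neither. For this step the count of molecules alone leads to -7.2 kcal/mol, the calculation to -7.5 kcal/mol: a gap of 0.3 kcal/mol, inside the count's margin of 2.0 kcal/mol. The class's rule yields -25.3 kcal/mol plus 17.6 kcal/mol, that is -7.7 kcal/mol, and leaves 0.2 kcal/mol to the computed -7.5 kcal/mol: inside the class's margin of 1.1 kcal/mol; on this step the class's rule is the closer of the two.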